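`CN(C)C(C)(C)[C:5](N)=[O:8].[H][H]`

Take the bonds that have to be made and broken, C5-Ha, O8-Hb and Hb-Ha, and read them off the drawing with me: `CN(C)C(C)(C)[C:5](N)=[O:8].[H][H]>>CN(C)C(C)(C)[CH:5](N)[OH:8]`. This step is classed by the bonds that change in it: a carbon-hydrogen bond forms, a hydrogen-oxygen bond forms, a hydrogen-hydrogen bond breaks and a carbon-oxygen double bond becomes a single bond; the other members are steps that start from two molecules, taken from a public data set and computed anew, that share this pattern. In the steps of one class the same bonds change and the same ones share an atom; the members have at most 9 non-hydrogen atoms.

What are the two molecules on the left? You have a primary amide and a hydrogen molecule, and neither carries a formal charge. The amide carbon is C5. What does it carry? It has a double bond to O8, an amino group with two hydrogens on its nitrogen, and a neighbouring carbon with no hydrogen on it. That neighbouring carbon bears two methyl groups and a dimethylamino group, whose nitrogen carries two methyl groups of its own. O8 has C5 as its one partner. The hydrogen molecule is the pair Ha and Hb, joined by Hb-Ha.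

What changes between them? Hb-Ha breaks. C5-Ha forms, O8-Hb forms in the same step, and C5-O8 drops to a single bond. At the saddle point, C5, O8, Hb and Ha form a ring of four atoms. And what is new in the product? You now have one molecule on the right, in which C5 bears Ha and O8 is a hydroxyl oxygen carrying Hb.

Both barriers count from the separated molecules, at B3LYP-D3(BJ)/def2-SVP, with geometries and harmonic frequencies of that level, as ideal gases at 298.15 K and 1 atm each; in this class two molecules meet at the saddle point. From electronic to Gibbs free energy a barrier adds three changes: zero-point energy, thermal enthalpy, and entropy times minus the temperature. This step has an electronic barrier of 68.8 kcal/mol; in free energy it stands at 77.2 kcal/mol: a correction of +8.4 kcal/mol. Taken alone the entropy term amounts to +8.7 kcal/mol; joining two freely moving molecules into one unit at the saddle point trades translation and rotation for vibration. Four in five of 44 counted steps of the class show a correction from +8.0 kcal/mol to +10.2 kcal/mol, median +8.9 kcal/mol; this step's correction lies inside that range. With 8.9 kcal/mol added, the electronic barrier met the barrier in free energy within 1.3 kcal/mol in at least four of five counted steps; the same serves for a further step of the class. 68.8 kcal/mol plus 8.9 kcal/mol makes 77.7 kcal/mol; computed: 77.2 kcal/mol; the gap, 0.5 kcal/mol, lies inside the margin.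

How often such an estimate holds was counted on some computed cases of the class; for further cases it may hold less often.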